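Question: for the step `C/[CH:1]=[CH:9]/N.[NH2:5][N:6]=[CH2:8]>>[H]/[N:5]=[N:6]/[CH2:8][CH:9](N)[CH2:1]C`, how high is the barrier, how long are the changing bonds at the transition state, and where between reactants and product does that transition state lie?

The forecaster could see the two drawn reactants, the drawn product and the list of bonds that change; it could see no energy, no length and no bond order from any calculation. What anyone can read off the structures comes at the start. Partner A is `[CH2:8]=[N:6][NH2:5]`, which bears N5, N6, H5 and C8, and partner B is `C/[CH:1]=[CH:9]/N`, which bears C1 and C9. Two bonds form, C1-H5 and C9-C8. One bond, N5-H5, breaks. The double bond drawn at C8-N6 drops to a single bond, and the single bond drawn at N5-N6 rises to a double bond. The double bond drawn at C9-C1 drops to a single bond. The reacting atoms H5, N5, N6, C8, C9 and C1 close a ring of six atoms at the transition state. The amino group of partner B stands on C9, and the methyl group stands on C1.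

Now the reasoning from the structures alone. The forecaster reasoned that the amino group on C9 would push electron density onto C1, the atom that receives H5. It reasoned that C9 would become electrophilic while C1 takes up the hydrogen. The forecaster thought that the lone pair on N5 would push density toward C8, so that C8 should be the nucleophilic atom that attacks C9. The forecaster concluded that the polarities of the two molecules would suit each other, so the barrier should come out below that of an all-carbon transfer of this type. It reasoned that the barrier would still not be small, since a nitrogen-hydrogen bond would have to break in a demanding cyclic arrangement. For the geometry, the forecaster pictured H5 roughly midway between N5 and C1, with N5-H5 expected to be stretched. The forecaster expected the hydrogen transfer to run ahead and the new carbon-carbon contact to remain long at the saddle point. The forecaster judged that the transition state would sit centrally between reactants and product.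

Next, what the calculation gives for the geometry. The saddle point shows 1.30 Å for C1-H5 and 2.33 Å for C9-C8 and 1.39 Å for N5-H5 at the transition state. For reference, the path has N5-H5 at 1.03 Å at the reactant end of the path, and it ends with C9-C8 at 1.55 Å at the product end of the path and C1-H5 at 1.10 Å. To say how far each bond has changed a convention is needed: bond orders are Wiberg bond orders in the IAO basis and charges are IAO charges, at B3LYP-D3(BJ)/def2-SVP. By that yardstick, C1-H5 has covered 54% of the way to its product bond order at the transition state, and N5-H5 has covered 56% of the way to its product bond order. For the carbon-carbon bond, C9-C8 has covered 31% of the way to its product bond order. Between the two forming bonds, the bond order of C9-C8 at the transition state, 0.30, is smaller than that of C1-H5, 0.52. Over the whole set, on average the three forming and breaking bonds stand at 47% of their change in bond order at the transition state, and the calculation assigns a synchronicity of 0.83 at the transition state. As for the course of the path, along the path the bonds change in one stage.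

The direction in which charge moves between the molecules is the next question. On the orbital side, the gap from the HOMO of partner A to the LUMO of partner B at B3LYP-D3(BJ)/def2-SVP, 7.6 eV, is larger than the gap from the HOMO of partner B to the LUMO of partner A at B3LYP-D3(BJ)/def2-SVP, 5.5 eV. In the charges, partner B has given up 0.16 e of charge at the transition state.

The energy comes after the geometry, and it needs its convention: barriers are counted from the separated molecules; unless something else is named they are given in electronic energy, in the gas phase, at ωB97M-V/def2-TZVP//B3LYP-D3(BJ)/def2-SVP. The calculation gives a barrier of 29.2 kcal/mol in electronic energy above the separated molecules at ωB97M-V/def2-TZVP//B3LYP-D3(BJ)/def2-SVP in the gas phase. Across the functionals used, the same saddle point gives a barrier in electronic energy above the separated molecules in the gas phase of 22.6 kcal/mol at B3LYP-D3(BJ)/def2-SVP, 29.0 kcal/mol at M06-2X/def2-TZVP and 29.2 kcal/mol at ωB97M-V/def2-TZVP.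

There remain the verdicts, item by item. On the barrier: the blind forecast of 27.0 kcal/mol for the barrier in electronic energy above the separated molecules at ωB97M-V/def2-TZVP//B3LYP-D3(BJ)/def2-SVP in the gas phase came out 2.2 kcal/mol too low. On the carbon-carbon distance: the blind forecast of 2.20 Å for C9-C8 at the transition state came out 0.13 Å too short, which counts as a hit. On the breaking bond to hydrogen: the forecast of 1.25 Å for N5-H5 came out 0.14 Å too short, which counts as a hit. On the position of the saddle point: the blind forecast that the transition state would be central holds: this is a central transition state.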